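On the left of `[CH3:3][OH:8].CCC/[N:2]=[CH:4]/c1ccccc1>>[CH2:3]=[O:8].CCC[NH:2][CH2:4]c1ccccc1` stand two neutral molecules. The alcohol `[CH3:3][OH:8]` is methanol: its carbon C3 carries three hydrogens, one of them H3, and is joined to the oxygen O8, which carries H8. In the imine `CCC/[N:2]=[CH:4]/c1ccccc1`, the carbon C4 carries a phenyl ring and one hydrogen, and the nitrogen N2 carries a propyl chain and no hydrogen; C4 and N2 are joined by a double bond. The step drawn here, read from left to right, is an uncatalysed transfer of two hydrogens from an alcohol to an imine.

The two hydrogens that change places are H3 on carbon and H8 on oxygen. They leave neighbouring atoms of the alcohol, C3 and O8, and arrive at neighbouring atoms of the imine, C4 and N2. On the alcohol side, H3-C3 breaks and O8-H8 breaks. On the imine side, H3-C4 forms and H8-N2 forms. Carbon thus receives the hydrogen that comes from carbon, and nitrogen receives the hydrogen that comes from oxygen. The phenyl ring on C4 and the propyl chain on N2 stay as drawn, and none of their bonds stands among those that change. No atom on either side of the drawn reaction bears a formal charge. In formaldehyde, `[CH2:3]=[O:8]`, C3-O8 has risen to a double bond, and C3 keeps two hydrogens. In the secondary amine `CCC[NH:2][CH2:4]c1ccccc1`, C4-N2 has dropped to a single bond; C4 now bears two hydrogens and N2 bears the former H8.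

On geometries from B3LYP-D3(BJ)/def2-SVP throughout: electronic energies in the gas phase, with barriers from the separated molecules. 20.5 kcal/mol at B3LYP-D3(BJ)/def2-SVP, 25.9 kcal/mol at B3LYP-D3(BJ)/def2-TZVP: this step's barrier moves by +5.4 kcal/mol between the two. Among the 50 steps of its class computed alike the median move is +5.7 kcal/mol; between +5.0 kcal/mol and +6.8 kcal/mol lie eight of ten: this step lies inside that span. For a next step of this class computed alike: add the class's median to the barrier at B3LYP-D3(BJ)/def2-SVP and allow for 1.1 kcal/mol: in eight of ten or more of these steps the sum lay that near the barrier at B3LYP-D3(BJ)/def2-TZVP. For this step too the sum came within the allowance: 26.2 kcal/mol, 0.3 kcal/mol from its barrier at B3LYP-D3(BJ)/def2-TZVP; with nothing added the two barriers lie 5.4 kcal/mol apart; this step is itself among the 50 steps counted.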